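Which groups sit on or next to the reacting atoms of `COC(OC)[CH2:9][C:4]Cl>>COC(OC)/[CH:9]=[CH:4]/Cl`? C4 carries a chlorine atom and is bonded to C9, and as drawn it has no further bond. C9 carries H9, a second hydrogen and the central carbon of the dimethoxymethyl group, which bears its own hydrogen and two methoxy groups.

As drawn, from left to right, this step is a 1,2-shift of hydrogen in a singlet carbene.

Which atom gives up the hydrogen, and which receives it? H9 starts on C9, the neighbour of the carbene carbon C4. The H9-C9 bond breaks and the H9-C4 bond forms, and H9 ends on the carbon that carries the chlorine.

What happens between the two carbons themselves? C9-C4 rises to a double bond. In all, one bond forms, one breaks and one changes its order, and all three lie among C4, C9 and H9.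

Where do the methoxy groups stand relative to this change? Each methoxy oxygen lies two bonds from C9 and three bonds from C4. The bonds of the dimethoxymethyl group are drawn alike on both sides of the reaction.

What is new in the product? `COC(/[CH:9]=[CH:4]/Cl)OC` is an alkene and an isomer of `COC([CH2:9][C:4]Cl)OC`. C4 now bears the chlorine and the former H9, and C9 bears one hydrogen and the dimethoxymethyl group. The drawing places the chlorine and the dimethoxymethyl group on opposite sides of the new double bond.

Counted from the reactant at its lowest located minimum: electronic energies, gas phase, geometries from B3LYP-D3(BJ)/def2-SVP throughout. From B3LYP-D3(BJ)/def2-SVP to ωB97M-V/def2-TZVP this step's barrier goes from 12.5 kcal/mol to 11.7 kcal/mol: by -0.8 kcal/mol. For that change the class's median is +0.8 kcal/mol over 117 steps computed alike; eight of ten lie between -0.7 kcal/mol and +2.2 kcal/mol; this step lies under the lower end of that span. What to allow for on a next step of this class computed alike: 1.5 kcal/mol around the barrier at B3LYP-D3(BJ)/def2-SVP with the class's median added, as in eight of ten or more of these steps. On this step itself 12.5 kcal/mol with the median added gives 13.3 kcal/mol, 1.6 kcal/mol from the 11.7 kcal/mol at ωB97M-V/def2-TZVP: outside that allowance; taken as it is, the barrier at B3LYP-D3(BJ)/def2-SVP misses that at ωB97M-V/def2-TZVP by 0.8 kcal/mol; this step is one of the 117 steps counted.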